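Let us put the step on the board: `c1cc(c(O)cc1[C@@H]1Oc2c([c:5]([cH:4][cH:2]c2C[C@H]1OC(=O)c1ccc(cc1)OC)O)O)O.[C:9](F)(F)F>>F[C:9]([C@H:4]1[C:5](=C(C2O[C@H]([C@@H](CC=2[CH:2]1)OC(c1ccc(cc1)OC)=O)c1ccc(c(c1)O)O)O)O)(F)F`.

The forecaster thought of the trifluoromethyl radical as strongly electrophilic, a partner that should react readily with an electron-rich ring.

We read the labels off the drawing. C9 is the radical carbon. C4 is a ring carbon with one hydrogen, bonded to C2 and C5, and C5 bears a hydroxyl group. The new bond is C4-C9, and in the product both C2-C4 and C4-C5 are drawn as single bonds. In kind, the step is an addition of a small carbon radical to a carbon of a six-membered aromatic ring.

The forecaster reasoned that the two adjacent hydroxyl groups and the ring ether oxygen should donate electron density to the ring. It reasoned that the hydroxyl on C5 should activate C4. The forecaster argued that charge transfer from ring to radical should be well stabilised in the transition state. It expected the donor groups to lower the barrier below that of the same addition to plain benzene. Attractive dispersion and polar interactions with this large substrate were expected to help as well. The forecaster concluded with one figure for the barrier.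

Then it turned to the geometry. The forecaster reasoned that a strongly exothermic step with an easy climb should have an early transition state. It pictured C4 as only slightly pyramidalised there. The forming C4-C9 bond should remain long on that reasoning.

Now we need an energy. Gas-phase electronic energy is meant, counted from the isolated molecules. A neural network potential named OrbMol v2 yielded both geometries and energies.

For the climb itself the computation shows a barrier of 2.1 kcal/mol. The blind forecast of 2.0 kcal/mol for the barrier turned out 0.1 kcal/mol too low. For the step as a whole we write down a -23.0 kcal/mol reaction energy, between the separate, relaxed molecules of both sides. The barrier rests on one initial conformer.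

The two ring bonds at C4 come next. We note C2-C4 measuring 1.38 Å at the path's reactant end and a C4-C5 distance of 1.39 Å in the path's first minimum. Beside them go a C2-C4 distance of 1.41 Å at the transition state and a C4-C5 distance of 1.41 Å at the transition state. The third pair on the board is a C2-C4 distance of 1.50 Å at the product end and a C4-C5 distance of 1.50 Å at the path's product end.

That leaves the new bond. We write up a C4-C9 distance of 1.54 Å at the path's end. Next to it stands a C4-C9 distance of 2.18 Å at the saddle. The forecast of 2.40 Å for C4-C9 came out 0.22 Å too long. The potential stands in for ωB97M-V with def2-TZVPD. The energy of the separated reactants was raised by four tenths of a kcal/mol, a correction fitted to DFT on related steps.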